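The reaction as drawn, `C[C@]1(C(F)(F)F)C[C@H:1]2[CH:5]=[N:2][C@@H:3]1[N:9]=[N:6]2>>C[C@]1(C(F)(F)F)C[CH:1]=[CH:5][N:2]=[CH:3]1.[N:6]#[N:9]`, puts one hydrogen on each of the bridgehead carbons C1 and C3. As drawn, from left to right, this step is a retro-Diels-Alder loss of dinitrogen from the bicyclic adduct of an azine and an alkene. Three two-atom bridges join these bridgeheads in the reactant. One bridge is the carbon-nitrogen double bond N2-C5: C5 is bonded to C1 and bears one hydrogen, and N2 is bonded to C3. Another is the nitrogen-nitrogen double bond N6-N9, with N6 bonded to C1 and N9 bonded to C3. The remaining bridge runs from C1 through a methylene group to a quaternary carbon bonded to C3, and that carbon bears a methyl group and a trifluoromethyl group. In the step, C1-N6 and N9-C3 break, and N6-N9 becomes the triple bond of dinitrogen. N2-C5 drops to a single bond, while C1-C5 and C3-N2 each rise to a double bond. In the six-membered product ring, C1 now bears its hydrogen, the methylene group and the double bond to C5, and C3 bears its hydrogen, the quaternary carbon and the double bond to N2. Both barriers are electronic energies in the gas phase, counted from the reactant at its lowest located minimum, on geometries from B3LYP-D3(BJ)/def2-SVP. From M06-2X/def2-TZVP to ωB97M-V/def2-TZVP this step's barrier goes from 9.0 kcal/mol to 10.3 kcal/mol: by +1.3 kcal/mol. The 376 steps of its class computed alike show +1.3 kcal/mol in the median for that change, eight of ten between +1.2 kcal/mol and +1.5 kcal/mol: this step lies inside that span. For a next step computed alike expect the barrier at ωB97M-V/def2-TZVP within 0.2 kcal/mol of its barrier at M06-2X/def2-TZVP plus the class's median: eight of ten or more of the counted steps lay inside. Taken as it is, this step's barrier at M06-2X/def2-TZVP misses the one at ωB97M-V/def2-TZVP by 1.3 kcal/mol; once the median is added the distance is 0.0 kcal/mol (the sum: 10.3 kcal/mol): within the allowance. This step belongs to the 376 steps counted.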